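Question: for the fragmentation `C/[C:6](=[N:9]/[OH:5])[C:7](N)=O>>C[C:6]#[N:9].N[C:7](=O)[OH:5]`, how high is the barrier, how long are the breaking bonds at the saddle point, and where on the path does that saddle point lie?

The forecaster could see the drawn structures, the list of bonds that change, the method and the medium. It could see no energy, no optimised geometry and no bond order. The structures say this much. In the reactant `C/[C:6](=[N:9]/[OH:5])[C:7](N)=O` the hydroxyl oxygen O5 sits on N9, N9 is doubly bonded to C6, and C6 carries a methyl group and the amide carbon C7. In the products O5 is attached to C7, giving `N[C:7](=O)[OH:5]`, and what remains is `C[C:6]#[N:9]`. The bond C7-O5 forms. The bond C7-C6 breaks, and so does O5-N9. The reacting atoms C6, N9, O5 and C7 close a ring of four atoms at the transition state.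

From this the forecaster reasoned toward a barrier. It reasoned that a four-membered arrangement is costly in itself. It thought that two single bonds would have to lengthen before the new carbon-oxygen bond and the nitrile triple bond could repay the cost. The forecaster judged the nitrogen-oxygen bond to be weak and expected its cleavage to push the reaction along. The forecaster assumed that C7 could accept the oxygen, and that the amino group on C7 would steady positive character there as the carbon-carbon bond loosened. Even with that help, an uncatalysed process of this kind should in the forecaster's view still demand a considerable climb. For the geometry, it expected both breaking bonds to be stretched but not yet severed. For the position, the forecaster reasoned that a release of energy would pull the saddle point one way and the ring would pull it the other, so that it should lie about midway.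

Now the calculation, beginning with geometry. The carbon-carbon bond starts with C7-C6 measuring 1.53 Å at the reactant end of the path, and the optimised saddle point has C7-C6 measuring 1.67 Å at the transition state. On this length, the forecast of 2.05 Å for C7-C6 came out 0.38 Å too long. The nitrogen-oxygen bond begins with O5-N9 measuring 1.39 Å at the reactant end of the path and is found with O5-N9 measuring 1.96 Å at the transition state. The forecast of 1.75 Å for O5-N9 came out 0.21 Å too short. The new bond appears there with C7-O5 measuring 1.70 Å.

How far each bond has come is a matter of bond order; bond orders are Wiberg bond orders in the IAO basis and charges are IAO charges, at B3LYP-D3(BJ)/def2-SVP. By that count C7-O5 has made 50% of its change in bond order at the transition state, C7-C6 has made 32% of its change in bond order, and O5-N9 has made 57% of its change in bond order. Across the set, on average the three forming and breaking bonds stand at 46% of their change in bond order. As to where the saddle point lies, the blind forecast that the transition state would be central holds: the saddle point is central.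

The energy remains, and its convention is needed: what follows is electronic energy at M06-2X/def2-TZVP on geometries from B3LYP-D3(BJ)/def2-SVP in the gas phase wherever nothing else is named, with each barrier counted from the minimum at the reactant end of the path. The step ends with a reaction energy of -47.2 kcal/mol in electronic energy between the minima at the two ends of the path at M06-2X/def2-TZVP//B3LYP-D3(BJ)/def2-SVP in the gas phase. To get there the molecule has to pass a 63.9 kcal/mol barrier in electronic energy above the minimum at the reactant end of the path at M06-2X/def2-TZVP//B3LYP-D3(BJ)/def2-SVP in the gas phase. Concerning the height, the blind forecast of 40.0 kcal/mol for the barrier in electronic energy above the minimum at the reactant end of the path at M06-2X/def2-TZVP//B3LYP-D3(BJ)/def2-SVP in the gas phase came out 23.9 kcal/mol too low.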